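What can be said about the barrier of this fragmentation before anything is computed for the molecule itself? Start with the drawings. The reactant is `C[CH2:5][CH:2](N)[NH:7][C:1](=O)C#N`. Its carbon C2 carries four things: an ethyl group bound through C5, a free amino group, a hydrogen, and the nitrogen N7. That nitrogen is acylated: it is bonded to C1, which bears an oxygen and a cyano group.

The products are `[H]/[N:7]=[CH:2]\N` and `C[CH2:5][C:1](=O)C#N`. Reading across the arrow, the ethyl group has left C2 and now sits on C1. In bond terms, C5-C1 forms, C2-C5 breaks and N7-C1 breaks. In the drawn products C2-N7 rises to a double bond, which leaves a small amidine on one side and an acyl cyanide on the other. The four reacting atoms C1, C5, C2 and N7 close a ring of four atoms at the transition state, so the ethyl carbon has to swing across from one ring corner to the opposite one while the amide link opens.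

How high is the climb for such a swap? For the energies that come now, barriers are counted from the minimum at the reactant end of the path; unless something else is named they are given in electronic energy, in the gas phase, at ωB97M-V/def2-TZVP//B3LYP-D3(BJ)/def2-SVP. For this molecule the search for the saddle point ends with a barrier of 80.8 kcal/mol in electronic energy above the minimum at the reactant end of the path at ωB97M-V/def2-TZVP//B3LYP-D3(BJ)/def2-SVP in the gas phase. The two fragments at the far end lie at a reaction energy of 14.1 kcal/mol in electronic energy between the minima at the two ends of the path at ωB97M-V/def2-TZVP//B3LYP-D3(BJ)/def2-SVP in the gas phase.

How near to that number does one get from related cases alone? That needs a clear statement of what counts as related.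

The class is defined by the bonds that form, break and change their bond order (C5-C1 forms, C2-C5 and N7-C1 break, and C2-N7 changes its bond order), by one reactant molecule and by the RGD1 data set, computed anew at B3LYP-D3(BJ)/def2-SVP; nothing else is shared by rule. The numbers of the class are counted over 31 of the reactions of this class from the RGD1 data set that we have computed anew, each with a path of our own that joins its two ends.

Over that set the calculations yield a median barrier of the class of 84.1 kcal/mol in electronic energy above the minimum at the reactant end of the path. The spread around this anchor runs from a 10th-percentile barrier of the class of 68.0 kcal/mol to a 90th-percentile barrier of the class of 101.0 kcal/mol. Applied to our molecule, the class card's estimate of 84.9 kcal/mol for the barrier in electronic energy above the minimum at the reactant end of the path at ωB97M-V/def2-TZVP//B3LYP-D3(BJ)/def2-SVP in the gas phase, made without this reaction, came out 4.1 kcal/mol too high. How reliable is this way of estimating across the set? The test gives a mean absolute error of 12.4 kcal/mol for the card's own estimate of the barrier in electronic energy (the median of the other members), each member left out in turn.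

What about the geometry of the saddle point? For the new bond, the set spans from a 10th-percentile C5-C1 length of 1.68 Å at the transition states of the class to a 90th-percentile C5-C1 length of 2.18 Å. For the amide link it reaches a 90th-percentile N7-C1 length of 1.89 Å. The optimised saddle point of our molecule has lengths of 2.13 Å for C5-C1 and 2.45 Å for C2-C5 and 1.49 Å for N7-C1 at the transition state. Bond by bond, the borrowed values can be held against these. For the new bond, the class card's estimate of 1.95 Å for C5-C1 at the transition state, made without this reaction, came out 0.18 Å too short. For the bond that holds the ethyl group to C2, the class card's estimate of 2.07 Å for C2-C5 at the transition state, made without this reaction, came out 0.38 Å too short. For the amide link, the class card's estimate of 1.60 Å for N7-C1 at the transition state, made without this reaction, came out 0.11 Å too long.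

Which of the changes has come furthest at that point? Here bond orders are Wiberg bond orders in the IAO basis, at B3LYP-D3(BJ)/def2-SVP. By that measure, at the transition state, C5-C1 is less advanced than C2-C5, and at the transition state, C2-C5 is further along than N7-C1. As for the place of the saddle point along the path, this is a central transition state.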